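`CC(C)([N+](=O)[O-])[C:6]#[CH:7].Cl[B:3](Cl)[Cl:2]`

In the alkyne partner, C6 is the internal carbon of the triple bond and carries a carbon that bears two methyl groups and a nitro group, whereas C7 is the terminal carbon and carries one hydrogen; in the boron partner, B3 carries three chlorine atoms, one of them labelled Cl2. The step is drawn as `CC(C)([N+](=O)[O-])[C:6]#[CH:7].Cl[B:3](Cl)[Cl:2]>>CC(C)([N+](=O)[O-])/[C:6](=[CH:7]/[B:3](Cl)Cl)[Cl:2]`. Read from these structures, C7-B3 and C6-Cl2 form and B3-Cl2 breaks, while C7-C6, drawn triple on the left, is drawn double on the right. On the right, C7 carries B3 with its two remaining chlorine atoms, and C6 carries Cl2 as well as the carbon that bears the nitro group.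

The step drawn here, read from left to right, is a haloboration of an alkyne, boron and the halogen adding to one side over four centres.

How high is the saddle point of this step, and how far does that number move from one kind of energy to the next?

The setting, unless another is named: electronic energy, ωB97M-V/def2-TZVP//B3LYP-D3(BJ)/def2-SVP, the gas phase, with a barrier measured from the separated molecules. The calculation finds a barrier that comes to 16.0 kcal/mol above the separated molecules, in electronic energy at ωB97M-V/def2-TZVP//B3LYP-D3(BJ)/def2-SVP in the gas phase.

What happens once the vibrations of the saddle point and of the separated molecules enter the count? The first correction brings a barrier that comes to 16.3 kcal/mol above the separated molecules, in electronic energy with zero-point energy at ωB97M-V/def2-TZVP//B3LYP-D3(BJ)/def2-SVP in the gas phase. Next comes a barrier that comes to 16.0 kcal/mol above the separated molecules, in enthalpy at ωB97M-V/def2-TZVP//B3LYP-D3(BJ)/def2-SVP in the gas phase.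

How high does the saddle point stand once the count reaches free energy? The computed answer is a barrier that comes to 28.4 kcal/mol above the separated molecules, in free energy (harmonic, 1 atm) at ωB97M-V/def2-TZVP//B3LYP-D3(BJ)/def2-SVP in the gas phase.

The treatment of low modes after Grimme places the entropy of each vibration between that of a harmonic oscillator and that of a free rotor, the softer the vibration the closer to the rotor, while zero-point energy and enthalpy stay harmonic. That treatment yields a barrier that comes to 29.2 kcal/mol above the separated molecules, in free energy (low modes after Grimme, 1 atm) at ωB97M-V/def2-TZVP//B3LYP-D3(BJ)/def2-SVP in the gas phase.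

What remains is the standard state, and both treatments of the vibrations can be restated in it. The harmonic treatment then gives a barrier that comes to 26.5 kcal/mol above the separated molecules, in free energy (harmonic, 1 M) at ωB97M-V/def2-TZVP//B3LYP-D3(BJ)/def2-SVP in the gas phase. Its counterpart is a barrier that comes to 27.3 kcal/mol above the separated molecules, in free energy (low modes after Grimme, 1 M) at ωB97M-V/def2-TZVP//B3LYP-D3(BJ)/def2-SVP in the gas phase.

Where does the step lead? The path ends with a -15.0 kcal/mol reaction energy between the minima at the two ends of the path, in electronic energy at ωB97M-V/def2-TZVP//B3LYP-D3(BJ)/def2-SVP in the gas phase. The geometry level has a -16.7 kcal/mol reaction energy between the minima at the two ends of the path, in electronic energy at B3LYP-D3(BJ)/def2-SVP in the gas phase.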